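In `C[N+:4](C)([CH2:6][CH3:8])[CH-:2][c:9]1cccnc1>>[CH2:8]=[CH2:6].C[N:4](C)[CH2:2][c:9]1cccnc1`, one bond has to be made, H8-C2, and two have to be broken, H8-C8 and C6-N4. As drawn, from left to right, this step is an alpha',beta elimination of a free ammonium ylide over five centres, the ylide carbon taking the beta hydrogen, giving an alkene and a tertiary amine. The reactant `[CH3:8][CH2:6][N+:4](C)(C)[CH-:2][c:9]1cccnc1` carries two formal charges on neighbouring atoms, a positive one on N4 and a negative one on C2, and is neutral overall. N4 bears four carbon substituents: two methyl groups, C2, and an ethyl group whose methylene carbon is C6 and whose methyl carbon is C8. C8 bears three hydrogens, H8 among them, and C6 bears two. C2 bears one hydrogen and is bonded to C9, a carbon of a six-membered pyridine ring; one ring carbon separates C9 from the ring nitrogen. One product is ethene, `[CH2:8]=[CH2:6]`. In it, C8-C6 rises to a double bond. The other product, `C[N:4](C)[CH2:2][c:9]1cccnc1`, is uncharged: N4 bears the two methyl groups and C2, while C2 bears two hydrogens, the former H8 being one of them, and C9. One level serves throughout, B3LYP-D3(BJ)/def2-SVP, and the energies are electronic; nothing was optimised in a solvent model: the gas-phase geometries are kept, and the energy in such a model is computed on them as they are; the zero of every barrier is the reactant at its lowest located minimum. This step's barrier is 9.7 kcal/mol in the gas phase and 17.5 kcal/mol in a conductor-like polarizable continuum model of acetonitrile; the shift with the change of medium is +7.8 kcal/mol. In the class as counted, 35 steps, a median shift of +6.3 kcal/mol is found, and a span of +4.5 kcal/mol to +7.9 kcal/mol for eight of ten; this step is one of the counted; it lies within that span. For a further step that belongs to this class, the barrier in the conductor-like model of acetonitrile is estimated as the one in the gas phase plus 6.3 kcal/mol; the margin on that is 1.8 kcal/mol, the farthest that the span runs from its median; that margin is on the change of medium alone. Worked through for this step, 9.7 kcal/mol plus 6.3 kcal/mol equals 16.0 kcal/mol; the barrier computed in the conductor-like model of acetonitrile is 17.5 kcal/mol, a distance of 1.5 kcal/mol, inside the margin; with nothing added the gap would be 7.8 kcal/mol. On the same geometries the more reliable ωB97M-V/def2-TZVP gives this step a gas-phase barrier of 18.9 kcal/mol.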